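`COC[C-:1]([CH:4]=[CH2:3])[N+:2]#[C:7]C`

A: Start with the groups on the reacting atoms. C1 carries a methoxymethyl group and a vinyl group, C4 and then C3, with C3 as its methylene end; C7 carries a methyl group; and N2 links C1 to C7: `COC[C-:1]([CH:4]=[CH2:3])[N+:2]#[C:7]C>>COC[C:1]1=[CH:4][CH2:3][C:7](C)=[N:2]1`.

B: Where do the formal charges sit, and what has to change?

A: The minus charge is drawn on C1 and the plus charge on N2, and the right-hand side shows neither. No bond breaks as drawn; the one bond that forms is C7-C3. The product holds a five-membered ring. The step drawn here, read from left to right, is a 1,5-electrocyclisation of a C-vinyl nitrile ylide.

B: What of the other bonds in the drawing?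

A: C1-C4 rises to a double bond and C4-C3 drops to a single bond. C7-N2 is drawn triple on the left and double on the right.

B: How long is the forming bond at the transition state?

A: The calculation finds C7-C3 at 2.42 Å at the transition state and C7-C3 at 1.52 Å at the product end of the path. Now to bond orders and charges. By bond order is meant the Wiberg bond order in the IAO basis, by charge the IAO charge, at B3LYP-D3(BJ)/def2-SVP.

B: How far has the new bond come, and where do its neighbours stand?

A: The new bond stands at a C7-C3 bond order of 0.32 at the transition state, and C7-C3 has covered 25% of the way to its product bond order. Around it come a C1-C4 bond order of 1.32, a C4-C3 bond order of 1.58 and a C7-N2 bond order of 1.92.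

B: And C1-N2, drawn single on both sides?

A: That bond shows a C1-N2 bond order of 1.35.

B: Where does all this place the transition state on the path?

A: The transition state is early, and along the path the bonds change in one stage.

B: What happens to the charges on the two ends of the forming bond?

A: The computed structures give C7 a charge of -0.03 e on C7 at the reactant end of the path and a charge of 0.06 e on C7 at the transition state. C3 carries a charge of -0.31 e on C3 at the reactant end of the path and a charge of -0.32 e on C3 at the transition state.

B: How high is the climb, and where does the step end?

A: For the energies, one convention: unless something else is named, an energy here is an electronic energy at ωB97X-D/def2-TZVP on geometries from B3LYP-D3(BJ)/def2-SVP in the gas phase, and a barrier is counted from the reactant at its lowest located minimum. The step has to pass a barrier of 12.0 kcal/mol in electronic energy above the reactant at its lowest located minimum at ωB97X-D/def2-TZVP//B3LYP-D3(BJ)/def2-SVP in the gas phase. It ends with a reaction energy in electronic energy between the separate, relaxed molecules of the two sides at ωB97X-D/def2-TZVP//B3LYP-D3(BJ)/def2-SVP in the gas phase that comes to -49.3 kcal/mol.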